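`C[BH-:6](C)[O+:5]=[C:3]1CCCC1`

Study notes on one step: a borane sitting on a cyclic carbonyl compound. Start with the drawing. B6 carries two methyl groups and the hydrogen H6, and it bears the formal negative charge. Its fourth neighbour is O5, which bears the formal positive charge and is drawn double to C3. C3 is a ring atom, and its other two neighbours are methylene groups of that ring. The ring has five members, all carbon.

The step as drawn: `C[BH-:6](C)[O+:5]=[C:3]1CCCC1>>C[B:6](C)[O:5][CH:3]1CCCC1`

The step drawn here, read from left to right, is a hydride shift from boron to carbon in the Lewis adduct of a borane and a carbonyl compound.

Reading across the arrow, H6 leaves B6 and ends up on C3. So H6-C3 forms and B6-H6 breaks. C3-O5 drops to a single bond, and C3 goes from three neighbours to four. B6 and O5 are joined on the left and still joined on the right, and the formal charges are gone on the right. Both B6 and C3 are attached to O5, so H6 travels from one neighbour of O5 to the other. The two methyl groups stay on B6 on both sides of the arrow, and the ring is drawn alike left and right.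

Conventions for these notes: barriers are counted from the minimum at the reactant end of the path; unless something else is named they are given in electronic energy, in the gas phase, at B3LYP-D3(BJ)/def2-SVP. Also, by bond order is meant the Wiberg bond order in the IAO basis.

Where does the transition state lie? The transition state comes at 16% of the stretch of the path in which the bonds change. The atoms to look at there are H6, C3 and B6. 16% into the stretch of the path in which the bonds change, the electronic energy at B3LYP-D3(BJ)/def2-SVP in the gas phase stands at 13.2 kcal/mol above the minimum at the reactant end of the path; H6-C3 is 1.92 Å long (bond order 0.11), B6-H6 is 1.26 Å long (0.78).

What does the average bond order say about the position of the transition state? The two forming and breaking bonds have made 14% of their change in bond order at the transition state, on average: by that measure (under 40% early, over 60% late) it is early; where it lies on the way, in per cent of the stretch, is another measure.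

And how high is the barrier? The climb to the transition state comes out as a barrier of 13.2 kcal/mol in electronic energy above the minimum at the reactant end of the path at B3LYP-D3(BJ)/def2-SVP in the gas phase. Beside it stands a barrier of 12.2 kcal/mol in electronic energy above the minimum at the reactant end of the path at ωB97M-V/def2-TZVP//B3LYP-D3(BJ)/def2-SVP in the gas phase.

The path has a single stage.

The same three atoms next: H6, C3 and B6. 75% into the stretch of the path in which the bonds change, the electronic energy at B3LYP-D3(BJ)/def2-SVP in the gas phase stands at 12.4 kcal/mol below the minimum at the reactant end of the path; H6-C3 is 1.13 Å long (bond order 0.80), B6-H6 is 1.77 Å long (0.09).

The point at 75% of that stretch is not the path's end: its energy stands 24.8 kcal/mol above the minimum at the product end of the path. The calculation gives a reaction energy in electronic energy between the minima at the two ends of the path at B3LYP-D3(BJ)/def2-SVP in the gas phase that comes to -37.2 kcal/mol.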